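Question: how high is the barrier for oxygen transfer from `CC(=O)OO` to `C=C(C)[N+](=O)[O-]`, and what does that figure mean in each kind of energy?

Start with the structures as drawn. In `C[C:2]([N+](=O)[O-])=[CH2:1]` the carbon C2 carries a methyl group and a nitro group, and C1 is an unsubstituted methylene end. In `C[C:7](=[O:4])[O:10][OH:9]` the oxygen O9 bears H9 and is bonded to O10, which is attached to the carbonyl carbon C7. To reach `C[C@:2]1([N+](=O)[O-])[CH2:1][O:9]1` and `C[C:7](=[O:10])[OH:4]`, C1-O9 forms and C2-O9 forms, which closes a three-membered ring. O9-O10 breaks, O9-H9 breaks and H9-O4 forms.

The forecaster reasoned that the peracid delivers its oxygen as an electrophile, so that an alkene poorer in electrons should react more slowly. It reasoned that the nitro group on C2 would drain the double bond and that the methyl group could not make up for this. The barrier was therefore expected to lie above that of an ordinary alkyl-substituted alkene, though not prohibitively. For the reaction energy, the forecaster argued that a weak peroxide bond and a pi bond would be traded for two strong carbon-oxygen bonds and a carboxylic acid. It expected the small ring and the lost conjugation with the nitro group to take back part of that release.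

A convention is needed now: energies are given in electronic energy at ωB97M-V/def2-TZVP//B3LYP-D3(BJ)/def2-SVP in the gas phase, unless something else is named, and a barrier is counted from the separated molecules. For the saddle point the calculation finds a barrier of 30.6 kcal/mol in electronic energy above the separated molecules at ωB97M-V/def2-TZVP//B3LYP-D3(BJ)/def2-SVP in the gas phase. On that height, the blind forecast of 23.0 kcal/mol for the barrier in electronic energy above the separated molecules at ωB97M-V/def2-TZVP//B3LYP-D3(BJ)/def2-SVP in the gas phase came out 7.6 kcal/mol too low. The blind forecast of -52.0 kcal/mol for the reaction energy in electronic energy between the separate, relaxed molecules of the two sides at ωB97M-V/def2-TZVP//B3LYP-D3(BJ)/def2-SVP in the gas phase came out 2.6 kcal/mol too low.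

Now to the kinds of energy. Zero-point energy is the vibrational energy that a molecule keeps even in its lowest vibrational state. With it included, going from electronic energy to electronic energy with zero-point energy at B3LYP-D3(BJ)/def2-SVP in the gas phase moves the barrier, counted from the separated molecules, by 0.5 kcal/mol, which counts as about the same. For the thermal step, going from electronic energy to enthalpy at B3LYP-D3(BJ)/def2-SVP in the gas phase moves the barrier, counted from the separated molecules, by 0.4 kcal/mol, which counts as about the same. Next, going from electronic energy to free energy (harmonic, 1 atm) at B3LYP-D3(BJ)/def2-SVP in the gas phase raises the barrier, counted from the separated molecules, by 10.6 kcal/mol. This corresponds to a barrier of 41.2 kcal/mol in free energy (harmonic, 1 atm) above the separated molecules at ωB97M-V/def2-TZVP//B3LYP-D3(BJ)/def2-SVP in the gas phase. Treating the low modes differently gives a barrier of 42.4 kcal/mol in free energy (low modes after Grimme, 1 atm) above the separated molecules at ωB97M-V/def2-TZVP//B3LYP-D3(BJ)/def2-SVP in the gas phase. Changing the standard state of that last figure leaves a barrier of 40.5 kcal/mol in free energy (low modes after Grimme, 1 M) above the separated molecules at ωB97M-V/def2-TZVP//B3LYP-D3(BJ)/def2-SVP in the gas phase.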